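`CC(C)(C)OC(=O)[C:2](=[CH2:9])[CH2:4][Se@@:5](C)=[O:6]`

C9-O6 forms and C4-Se5 breaks in the reaction as drawn: `CC(C)(C)OC(=O)[C:2](=[CH2:9])[CH2:4][Se@@:5](C)=[O:6]>>CC(C)(C)OC(=O)[C:2]([CH2:9][O:6][Se:5]C)=[CH2:4]`. As drawn, from left to right, this step is a [2,3]-sigmatropic rearrangement of an allylic sulfoxide or selenoxide (the Mislow-Evans type). The reactant is an allylic selenoxide and a tert-butyl ester. Its selenium, Se5, bears the oxygen O6, a methyl group and the methylene carbon C4, and the drawing specifies the configuration at this centre. C4 is attached to C2, which carries the ester group and stands in a double bond to the terminal methylene carbon C9. In the product, O6 links C9 to Se5, and selenium has two substituents and no stereo mark as drawn. C2-C4 rises to a double bond, which makes C4 the terminal methylene carbon of the product, while C9-C2 and Se5-O6 each drop to a single bond. At the saddle point the reacting atoms O6, Se5, C4, C2 and C9 form a ring of five atoms. All barriers rest on electronic energies from B3LYP-D3(BJ)/def2-SVP; a barrier is counted from the reactant at its lowest located minimum; a solvent model enters by single points alone, on the geometries optimised in the gas phase. From the gas phase to a conductor-like polarizable continuum model of toluene this step's barrier goes from 8.0 kcal/mol to 9.2 kcal/mol, a shift of +1.2 kcal/mol with the change of medium. Across the 157 steps counted in this class, the shift of the barrier has +1.5 kcal/mol as its median and +1.0 kcal/mol to +1.8 kcal/mol as the span of eight in ten; this step belongs to those counted and lies within that span. Turning to a further step of this class, add 1.5 kcal/mol to its barrier in the gas phase to estimate the one in the conductor-like model of toluene, plus or minus 0.5 kcal/mol (so far does the span reach from its median); the margin is as wide as the shift scatters in the class and says nothing of a model's accuracy. With this step's own numbers the rule reads 8.0 kcal/mol plus 1.5 kcal/mol, or 9.5 kcal/mol, while the conductor-like model of toluene gives 9.2 kcal/mol; the two lie 0.3 kcal/mol apart, inside the margin; without the 1.5 kcal/mol of the rule the gap is 1.2 kcal/mol.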